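Two bonds have to be made in `CCOc1cccc([C:9]#[N+:7][S-:2])c1.Br[C:6]#[CH:5]>>CCOc1cccc(-[c:9]2[n:7][s:2][c:6](Br)[cH:5]2)c1`: C9-C5 and S2-C6, and the drawing shows no bond that breaks. As drawn, from left to right, this step is a 1,3-dipolar cycloaddition of a nitrile sulfide to an alkyne.

Read the two partners atom by atom. In `CCOc1cccc([C:9]#[N+:7][S-:2])c1` a chain runs from C9 through N7 to S2, with a triple bond between C9 and N7, a formal positive charge on N7 and a formal negative charge on S2. C9 is bonded to a benzene ring, and that ring holds an ethoxy group in the meta position to C9. In `Br[C:6]#[CH:5]` C5 and C6 are joined by a triple bond; C6 carries the bromine and C5 the hydrogen.

Each new bond joins one end of the chain to one carbon of the alkyne: C9 to C5, and S2 to C6. The bromine therefore stands on the carbon next to sulfur in `CCOc1cccc(-[c:9]2[n:7][s:2][c:6](Br)[cH:5]2)c1`, and no atom is lost or gained, as the product holds every atom of both partners. The drawn product has a five-membered ring. Its ring atoms run C9, N7, S2, C6, C5, and N7 stays bonded to both C9 and S2 in the drawing.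

The changes can now be followed along the path, from the reactant end toward the ring, with an eye on C9, C5, S2 and C6. For the strength of each link, by bond order is meant the Wiberg bond order in the IAO basis. Where does the transition state lie? The transition state lies at 20% of the stretch of the path in which the bonds change. Judged by how far the bond changes have come at the transition state, 17% on average (under 40% early, over 60% late), the transition state is early; the per cent of the stretch says where it lies on the way, which is another measure.

A height for that point needs a convention for energies. Barriers are counted from the complex of the two partners; unless something else is named they are given in electronic energy, in the gas phase, at B3LYP-D3(BJ)/def2-SVP. How high is the barrier? The climb comes out as a 16.5 kcal/mol barrier in electronic energy above the complex of the two partners at B3LYP-D3(BJ)/def2-SVP in the gas phase. Beside it stands an 18.3 kcal/mol barrier in electronic energy above the complex of the two partners at ωB97M-V/def2-TZVP//B3LYP-D3(BJ)/def2-SVP in the gas phase. The path has a single stage.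

Now to the two pairs of atoms that are being joined. What separates C9 from C5 and S2 from C6 once the transition state is passed? At 49% of the stretch of the path in which the bonds change the electronic energy at B3LYP-D3(BJ)/def2-SVP in the gas phase is 1.1 kcal/mol above the complex of the two partners, with C9-C5 at 1.93 Å (bond order 0.69), S2-C6 at 2.49 Å (0.58).

And what do the same pairs of atoms show at the close of the stretch? At 100% of that stretch the energy is -62.5 kcal/mol, with C9-C5 at 1.49 Å (bond order 1.18), S2-C6 at 1.87 Å (1.09).

The point at 100% of that stretch is not the path's end: its energy stands 13.3 kcal/mol above the minimum at the product end of the path. The step as a whole has a reaction energy in electronic energy between the minima at the two ends of the path at B3LYP-D3(BJ)/def2-SVP in the gas phase that comes to -75.8 kcal/mol. On the same geometries the more reliable ωB97M-V/def2-TZVP gives this step a reaction energy of -84.1 kcal/mol.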